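I start with what is drawn. I see two molecules and one product: `[CH2:2]=[N+:1]=[N-:8].CCOC(=O)[C:4]1=[CH:9]CCCC1>>CCOC(=O)[C@@:4]12CCCC[C@@H:9]1[N:8]=[N:1][CH2:2]2`. C4 carries the ester group and belongs to a six-membered ring. Its neighbour across the double bond is C9, which carries one hydrogen. On the other molecule C2 is the methylene end, N1 is the middle atom and N8 is the far end. The product shows what must change. Two bonds form, C2-C4 and N8-C9. C4-C9 drops to a single bond. C2-N1 drops to a single bond. A new ring closes onto the old one, and C4 ends up with four neighbours that are not hydrogen.

The step drawn here, read from left to right, is a 1,3-dipolar cycloaddition of a diazo compound to an alkene.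

How hard should this be? The forecaster expected the ester group to lower the empty orbital of the alkene. It judged that the quaternary centre forming at C4 and the ring around the alkene would work against a low barrier. The extra substitution should raise the barrier. For the whole step the forecaster expected a strongly exothermic result. It thought the lost conjugation of the ester with the alkene would trim that.

Now I go to the saddle point. In the calculation the reacting atoms form a ring of five atoms there, with the ester carbonyl group s-cis to the reacting C4-C9 double bond. I fix my convention: unless the sentence names something else, read every energy as electronic energy at ωB97M-V/def2-TZVP on geometries from B3LYP-D3(BJ)/def2-SVP in the gas phase and every barrier as measured from the separated molecules. The calculation finds a 17.4 kcal/mol barrier at ωB97M-V/def2-TZVP//B3LYP-D3(BJ)/def2-SVP in the gas phase, in electronic energy, above the separated molecules. The blind forecast of 14.0 kcal/mol for the barrier in electronic energy above the separated molecules at ωB97M-V/def2-TZVP//B3LYP-D3(BJ)/def2-SVP in the gas phase came out 3.4 kcal/mol too low.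

That is the bare electronic number, and I go on from it one kind of energy at a time. Zero-point energy is the vibrational energy a molecule keeps even at absolute zero. With that term included, I reach a 19.4 kcal/mol barrier at ωB97M-V/def2-TZVP//B3LYP-D3(BJ)/def2-SVP in the gas phase, in electronic energy with zero-point energy, above the separated molecules. Enthalpy comes next, with an 18.5 kcal/mol barrier at ωB97M-V/def2-TZVP//B3LYP-D3(BJ)/def2-SVP in the gas phase, in enthalpy, above the separated molecules. Then free energy: I land on a 31.5 kcal/mol barrier at ωB97M-V/def2-TZVP//B3LYP-D3(BJ)/def2-SVP in the gas phase, in free energy (harmonic, 1 atm), above the separated molecules. Another treatment of the low modes gives a 31.8 kcal/mol barrier at ωB97M-V/def2-TZVP//B3LYP-D3(BJ)/def2-SVP in the gas phase, in free energy (low modes after Grimme, 1 atm), above the separated molecules. The standard state is the remaining switch. The harmonic treatment there gives a 29.6 kcal/mol barrier at ωB97M-V/def2-TZVP//B3LYP-D3(BJ)/def2-SVP in the gas phase, in free energy (harmonic, 1 M), above the separated molecules. The low-mode treatment there gives a 29.9 kcal/mol barrier at ωB97M-V/def2-TZVP//B3LYP-D3(BJ)/def2-SVP in the gas phase, in free energy (low modes after Grimme, 1 M), above the separated molecules.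

Now I keep the geometries and swap the method. One set of structures, the saddle point and the minima on both sides as optimised at B3LYP-D3(BJ)/def2-SVP, gives a barrier in electronic energy above the separated molecules in the gas phase of 14.1 kcal/mol at B3LYP-D3(BJ)/def2-SVP, 19.3 kcal/mol at M06-2X/def2-TZVP, 17.1 kcal/mol at ωB97X-D/def2-SVP and 17.4 kcal/mol at ωB97M-V/def2-TZVP. I take the shifts one at a time. Set against B3LYP-D3(BJ)/def2-SVP, M06-2X/def2-TZVP//B3LYP-D3(BJ)/def2-SVP raises the barrier, counted from the separated molecules, by 5.2 kcal/mol; both barriers are in electronic energy in the gas phase. Next, set against B3LYP-D3(BJ)/def2-SVP, ωB97X-D/def2-SVP//B3LYP-D3(BJ)/def2-SVP raises the barrier, counted from the separated molecules, by 3.0 kcal/mol; both barriers are in electronic energy in the gas phase.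

I follow the step to its end. The step has a reaction energy of -20.2 kcal/mol at B3LYP-D3(BJ)/def2-SVP in the gas phase, in electronic energy, between the minima at the two ends of the path. It also has a reaction energy of -29.2 kcal/mol at ωB97M-V/def2-TZVP//B3LYP-D3(BJ)/def2-SVP in the gas phase, in electronic energy, between the minima at the two ends of the path. The calculation adds a reaction energy of -36.7 kcal/mol at ωB97M-V/def2-TZVP//B3LYP-D3(BJ)/def2-SVP in the gas phase, in electronic energy, between the separate, relaxed molecules of the two sides. The blind forecast of -35.0 kcal/mol for the reaction energy in electronic energy between the separate, relaxed molecules of the two sides at ωB97M-V/def2-TZVP//B3LYP-D3(BJ)/def2-SVP in the gas phase came out 1.7 kcal/mol too high, which counts as a hit.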